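In `C[C@H:7](c1cc(F)cc(F)c1)/[CH:4]=[CH:6]\[CH:8]=[CH2:2]` the carbon C7 carries four things: a methyl group, a difluorophenyl ring, the hydrogen H7 and the chain that begins at C4. That chain runs from C4 through C6 and C8 to the terminal methylene carbon C2, drawn with double bonds between C4 and C6 and between C8 and C2.

What has to change to reach `C/[C:7](c1cc(F)cc(F)c1)=[CH:4]\[CH:6]=[CH:8]/[CH3:2]`? H7 leaves C7 and ends on C2. H7-C7 breaks, and H7-C2 forms. C7-C4 rises to a double bond and C6-C8 rises to a double bond, whereas C4-C6 drops to a single bond and C8-C2 drops to a single bond. The former methylene end becomes a methyl group, and the new double bond at C7 stands next to the difluorophenyl ring.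

How high is the saddle point of this hydrogen shift, and where does the product lie against the reactant? A convention comes before any value: energies are given in electronic energy at B3LYP-D3(BJ)/def2-SVP in the gas phase, unless something else is named, and a barrier is counted from the reactant at its lowest located minimum. The saddle point and the minima on both sides were optimised at B3LYP-D3(BJ)/def2-SVP. For the climb the calculation finds a barrier in electronic energy above the reactant at its lowest located minimum at B3LYP-D3(BJ)/def2-SVP in the gas phase that comes to 32.6 kcal/mol. Across the step it gives a reaction energy in electronic energy between the separate, relaxed molecules of the two sides at B3LYP-D3(BJ)/def2-SVP in the gas phase that comes to -7.4 kcal/mol.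

What do the other levels return as single points on those geometries? The whole series of barriers comes first: on the geometries optimised at B3LYP-D3(BJ)/def2-SVP, the saddle point's and those of the minima on both sides, the barrier in electronic energy above the reactant at its lowest located minimum in the gas phase comes to 32.6 kcal/mol at B3LYP-D3(BJ)/def2-SVP, 33.6 kcal/mol at B3LYP-D3(BJ)/6-31G(d), 36.0 kcal/mol at M06-2X/6-311+G(d,p), 36.3 kcal/mol at M06-2X/def2-TZVP, 35.0 kcal/mol at ωB97X-D/def2-SVP and 36.7 kcal/mol at ωB97X-D/def2-TZVP.

How does each of them stand against the geometry's own level? Take the two levels named after M06-2X, one basis set after the other. For the Pople-type basis, set against B3LYP-D3(BJ)/def2-SVP, M06-2X/6-311+G(d,p)//B3LYP-D3(BJ)/def2-SVP raises the barrier, counted from the reactant at its lowest located minimum, by 3.4 kcal/mol, both in electronic energy in the gas phase. For the triple-zeta basis, set against B3LYP-D3(BJ)/def2-SVP, M06-2X/def2-TZVP//B3LYP-D3(BJ)/def2-SVP raises the barrier, counted from the reactant at its lowest located minimum, by 3.7 kcal/mol, both in electronic energy in the gas phase.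

Next come the two levels named after ωB97X-D, again one basis set after the other. With the basis set of the geometry, set against B3LYP-D3(BJ)/def2-SVP, ωB97X-D/def2-SVP//B3LYP-D3(BJ)/def2-SVP raises the barrier, counted from the reactant at its lowest located minimum, by 2.4 kcal/mol, both in electronic energy in the gas phase. With the triple-zeta basis, set against B3LYP-D3(BJ)/def2-SVP, ωB97X-D/def2-TZVP//B3LYP-D3(BJ)/def2-SVP raises the barrier, counted from the reactant at its lowest located minimum, by 4.1 kcal/mol, both in electronic energy in the gas phase.

And what of the reaction energy at a level other than the geometry's own? One of the single points yields a reaction energy in electronic energy between the separate, relaxed molecules of the two sides at M06-2X/def2-TZVP//B3LYP-D3(BJ)/def2-SVP in the gas phase that comes to -5.6 kcal/mol, and another yields a reaction energy in electronic energy between the separate, relaxed molecules of the two sides at ωB97X-D/def2-TZVP//B3LYP-D3(BJ)/def2-SVP in the gas phase that comes to -5.2 kcal/mol.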